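`CC[S@@:8](=O)C(C)C.C[C:3](=[O:2])[O:7][OH:1]`

S8 in the sulfoxide `CC[S@@:8](=O)C(C)C` carries an ethyl group, an isopropyl group and one oxygen. In the peracid `C[C:3](=[O:2])[O:7][OH:1]`, C3 carries a methyl group, the doubly bonded O2 and the singly bonded O7; O7 is joined to O1, and O1 bears H1. On the other side stand `CC[S@@:8](=O)(C(C)C)=[O:1]`, where S8 holds O1 beside the oxygen it already carried, and `C[C:3]([OH:2])=[O:7]`, where the former H1 sits on O2 and C3 is doubly bonded to O7. The ethyl, isopropyl and methyl groups stay as they are in the drawing. As drawn, from left to right, this step is an oxidation of a sulfoxide to a sulfone by a peracid.

Between the two sides, S8-O1 and H1-O2 are new bonds, and O1-H1 and O1-O7 break. In the same drawing, C3-O2 drops to a single bond and O7-C3 rises to a double bond. So O1 passes from O7 to S8, and H1 passes from O1 to O2. O1 belongs to three of the four bonds that form or break, and H1 to two of them.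

Energies are given in electronic energy at B3LYP-D3(BJ)/def2-SVP in the gas phase, unless something else is named, and a barrier is counted from the complex of the two partners. The bond orders are of Wiberg's kind, in the IAO basis. Where do S8, O1 and O7 stand on the way to the transition state? At 26% of the stretch of the path in which the bonds change the electronic energy at B3LYP-D3(BJ)/def2-SVP in the gas phase is 11.6 kcal/mol above the complex of the two partners, with S8-O1 at 2.23 Å (bond order 0.24), H1-O2 at 1.72 Å (0.11), O1-H1 at 1.00 Å (0.74), O1-O7 at 1.69 Å (0.64).

Where does the transition state lie? The transition state comes at 35% of the stretch of the path in which the bonds change. In the calculation the climb to it comes out as a barrier of 12.1 kcal/mol in electronic energy above the complex of the two partners at B3LYP-D3(BJ)/def2-SVP in the gas phase. Beside it stands a barrier of 20.8 kcal/mol in electronic energy above the complex of the two partners at ωB97M-V/def2-TZVP//B3LYP-D3(BJ)/def2-SVP in the gas phase.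

How far have the bond changes come at that point? Judged by how far the bond changes have come at the transition state, 22% on average (under 40% early, over 60% late), the transition state is early; the per cent of the stretch says where it lies on the way, which is another measure. And which of the bonds at O1 is further along there? At the transition state, O1-O7 is further along than S8-O1, and at the transition state, O1-H1 is less advanced than S8-O1.

The path has a single stage. Within it, do the bonds change together or one after the other? Along the path S8-O1 lags behind O1-O7, and along the path H1-O2 lags behind S8-O1. Placed on the path, O1-O7 is half changed at 40% of the stretch of the path in which the bonds change, and S8-O1 is half changed at 59% of that stretch. Around H1, along the path H1-O2 and O1-H1 change together. H1-O2 is half changed at 87% of the stretch of the path in which the bonds change, and O1-H1 is half changed at 88% of that stretch.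

Now H1 is the atom to watch, between O1 and O2. At 77% of the stretch of the path in which the bonds change the electronic energy at B3LYP-D3(BJ)/def2-SVP in the gas phase is 0.7 kcal/mol below the complex of the two partners, with S8-O1 at 1.78 Å (bond order 0.73), H1-O2 at 1.53 Å (0.26), O1-H1 at 1.09 Å (0.60), O1-O7 at 2.17 Å (0.13). At 77% of that stretch the path is not yet at its end: the energy there lies 64.7 kcal/mol above the minimum at the product end of the path. The calculation gives a -65.4 kcal/mol reaction energy in electronic energy between the minima at the two ends of the path at B3LYP-D3(BJ)/def2-SVP in the gas phase. The def2-SVP basis is too small for the bonds of oxidised sulfur. B3LYP-D3(BJ)/def2-SVP puts this step's reaction energy too high: on the same geometries ωB97M-V/def2-TZVP gives -79.2 kcal/mol.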